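What is the barrier of the step below at two levels of theory, how does it stand among the steps of its class, and what allowance carries over to a next step of that class? In `CCOC(=O)[C@@H:3]([CH:9]=[CH2:7])[O:2][C:4](C(Cl)(Cl)Cl)=[NH:6]>>CCOC(=O)/[CH:3]=[CH:9]\[CH2:7][NH:6][C:4](C(Cl)(Cl)Cl)=[O:2]`, C3 of the reactant carries the ethyl ester group, one hydrogen, O2 and a vinyl group made of C9 and its terminal methylene end C7, while O2 is joined to C4, which bears the trichloromethyl group and a double bond to N6, the nitrogen with one hydrogen. The step drawn here, read from left to right, is a [3,3]-sigmatropic rearrangement of an allylic imidate to an amide (the Overman type). C3 is a stereocentre in the reactant. The chain N6, C4, O2, C3, C9, C7 has six atoms, and its two ends, N6 and C7, share no bond in the reactant. N6-C7 forms between those ends, and O2-C3 breaks in the middle of the chain. C4-O2 rises to a double bond and N6-C4 drops to a single bond, and C4 now bears the amide carbonyl. C3-C9 rises to a double bond and C9-C7 drops to a single bond. C3 is now an alkene carbon bearing the ester group, and the new double bond is drawn with the ester group and C7 on the same side. N6 now bears C7, C4 and one hydrogen. At the saddle point, the reacting atoms form a ring of six atoms, a chair. The geometries come from B3LYP-D3(BJ)/def2-SVP; the barriers, electronic energies in the gas phase, count from the reactant at its lowest located minimum. -1.3 kcal/mol: by so much this step's barrier moves from M06-2X/def2-TZVP, 38.1 kcal/mol, to ωB97M-V/def2-TZVP, 36.8 kcal/mol. Among the 211 steps of its class computed alike the median move is -2.1 kcal/mol; between -3.0 kcal/mol and -1.3 kcal/mol lie eight of ten: this step lies at the upper edge of that span. What carries over to a next step computed alike is the barrier at M06-2X/def2-TZVP plus the class's median, with an allowance of 0.9 kcal/mol, as an estimate of the barrier at ωB97M-V/def2-TZVP: the sum lay that near in eight of ten or more of the steps counted. This step's own two misses: 1.3 kcal/mol with nothing added, 0.8 kcal/mol with the median added (36.0 kcal/mol against 36.8 kcal/mol); the second is within the allowance. This step belongs to the 211 steps counted.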